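`CS[C:3](=[S:4])[O:9][CH2:8]/[CH:2]=[CH:1]/c1ccccc1`

The ring in which the bonds change holds six atoms: S4, C3, O9, C8, C2 and C1. They belong to the reaction `CS[C:3](=[S:4])[O:9][CH2:8]/[CH:2]=[CH:1]/c1ccccc1>>CS[C:3]([S:4][C@H:1](c1ccccc1)[CH:2]=[CH2:8])=[O:9]`. In the reactant, C3 carries the methylthio group, a double bond to S4 and a single bond to O9. O9 is bonded to the methylene carbon C8, C8 to C2, and C2 by a double bond to C1, which bears the phenyl ring.

The step drawn here, read from left to right, is a [3,3] rearrangement of an O-allylic thiono compound to the S-allylic thiolo compound, drawn as one step.

Which bonds does that ask of the ring? S4-C1 forms and O9-C8 breaks. Around the ring, C3-O9 rises to a double bond and S4-C3 drops to a single bond, while C8-C2 rises to a double bond and C2-C1 drops to a single bond. In the product, C1 carries S4, the phenyl ring and C2, and C8 is the methylene end of the new alkene.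

What shape do the six atoms take at the saddle point? In the optimised structure they lie roughly as in the boat form of cyclohexane, not as in its chair form.

How high does that saddle point stand above the reactant? Unless something else is named, barriers are counted from the reactant at its lowest located minimum and given in electronic energy, in the gas phase, at ωB97M-V/def2-TZVP//B3LYP-D3(BJ)/def2-SVP. On that footing, the step has a barrier of 29.5 kcal/mol at ωB97M-V/def2-TZVP//B3LYP-D3(BJ)/def2-SVP in the gas phase, in electronic energy, above the reactant at its lowest located minimum.

Does the same saddle point read the same at other levels? Set beside one another, the barrier in electronic energy above the reactant at its lowest located minimum in the gas phase, always with the saddle point and the minima on both sides as optimised at B3LYP-D3(BJ)/def2-SVP, comes to 23.3 kcal/mol at B3LYP-D3(BJ)/def2-SVP, 27.8 kcal/mol at B3LYP/6-31G(d), 32.2 kcal/mol at M06-2X/6-31G(d), 27.5 kcal/mol at PBE0-D3(BJ)/def2-SVP and 29.5 kcal/mol at ωB97M-V/def2-TZVP.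

How far does each of these stand from the level of the geometries themselves? In electronic energy in the gas phase, the change from B3LYP-D3(BJ)/def2-SVP to B3LYP/6-31G(d)//B3LYP-D3(BJ)/def2-SVP raises the barrier, counted from the reactant at its lowest located minimum, by 4.5 kcal/mol. Then, in electronic energy in the gas phase, the change from B3LYP-D3(BJ)/def2-SVP to PBE0-D3(BJ)/def2-SVP//B3LYP-D3(BJ)/def2-SVP raises the barrier, counted from the reactant at its lowest located minimum, by 4.2 kcal/mol. Then again, in electronic energy in the gas phase, the change from B3LYP-D3(BJ)/def2-SVP to M06-2X/6-31G(d)//B3LYP-D3(BJ)/def2-SVP raises the barrier, counted from the reactant at its lowest located minimum, by 8.9 kcal/mol.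

Where does the step lead, once the ring has opened to the product? The path closes with a -3.6 kcal/mol reaction energy at B3LYP-D3(BJ)/def2-SVP in the gas phase, in electronic energy, between the minima at the two ends of the path. The calculation also arrives at a -6.0 kcal/mol reaction energy at ωB97M-V/def2-TZVP//B3LYP-D3(BJ)/def2-SVP in the gas phase, in electronic energy, between the minima at the two ends of the path.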